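The bonds to be made and broken stand in the drawn reaction `C=C(N)[C:3](N)([C-:4]=[NH2+:9])[CH3:8]>>C=C(N)/[C:3](N)=[C:4](\[NH2:9])[CH3:8]`: C8-C4 forms and C8-C3 breaks. This step is classed by the bonds that change in it: a carbon-carbon bond forms, a carbon-carbon bond breaks, a carbon-carbon single bond becomes a double bond and a carbon-nitrogen double bond becomes a single bond; the other members are steps that start from one molecule, taken from a public data set and computed anew, that share this pattern. The sorting looks at the changing bonds and at which of them share an atom, at nothing beyond in the molecule; the members hold up to 10 non-hydrogen atoms. The reactant is a single open-chain molecule, neutral overall, with opposite formal charges on two adjacent atoms. C3 is a quaternary carbon: it carries an amino group, the methyl group of C8, C4 and an aminovinyl group, whose amino-bearing carbon is the one joined to C3. C4 has two bonded neighbours, C3 and N9, and bears the formal negative charge. N9 carries two hydrogens and the formal positive charge, and C4-N9 is drawn as a double bond. The methyl group changes its place in this step, from C3 to the adjacent C4. At the transition state three of the four labelled atoms form a ring, and the other labelled atom lies outside it. C4-N9 drops to a single bond and C4-C3 rises to a double bond. This new double bond stands next to the double bond of the aminovinyl group, and the product is an open-chain diene with no formal charges: C3 now bears the amino group and the aminovinyl group, and C4 bears the methyl group and the amino group of N9. The geometries come from B3LYP-D3(BJ)/def2-SVP; the barriers, electronic energies in the gas phase, count from the minimum at the reactant end of the path. The barrier of this step: 37.7 kcal/mol at B3LYP/def2-SVP; 38.3 kcal/mol at B3LYP-D3(BJ)/def2-SVP; the move, +0.6 kcal/mol. Of its class 137 steps are computed alike: for them that move has a median of +0.2 kcal/mol, and eight of ten lie between -0.4 kcal/mol and +0.6 kcal/mol: this step lies at the upper edge of that span. In the median the class hardly moves, by +0.2 kcal/mol: what matters is the allowance; for a next step computed alike expect the barrier at B3LYP-D3(BJ)/def2-SVP within 0.6 kcal/mol of its barrier at B3LYP/def2-SVP plus the class's median: the sum lay that near in eight of ten or more of the steps counted. With nothing added this step's barriers at B3LYP/def2-SVP and at B3LYP-D3(BJ)/def2-SVP lie 0.6 kcal/mol apart; the sum with the median, 37.9 kcal/mol, is 0.4 kcal/mol off, within the allowance. The 137 steps counted include this step.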